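In `COC(=O)c1ccc([C:6]2=[C:3](Cl)[C:4](=O)[C:9](=[O:8])[N:2]2C)cc1>>COC(=O)c1ccc(/[C:6]([C:3](Cl)=[C:4]=O)=[N:2]\C)cc1.[C-:9]#[O+:8]`, three groups sit next to the reacting bonds: a methyl group on N2, a chlorine atom on C3, and on C6 a benzene ring with a methyl ester para to C6. The step drawn here, read from left to right, is a loss of carbon monoxide from a pyrrole-2,3-dione to an imidoylketene. The reactant is a five-membered ring of N2, C6, C3, C4 and C9, in which C3-C6 is drawn as a double bond. C9 is an amide carbonyl carbon, double-bonded to O8 and single-bonded to N2, and it stands directly beside the ketone carbonyl carbon C4. Both N2-C9 and C9-C4 break, and these are the two bonds that tie C9 to the ring. C9 departs with O8 as carbon monoxide, in which C9-O8 is drawn as a triple bond, with a formal negative charge on C9 and a formal positive charge on O8. The remaining atoms form an open chain, the other product. In this chain, N2-C6 rises to a double bond, the imine of the product. C3-C6 drops to a single bond. C4-C3 rises to a double bond, and C4 then carries two double bonds, one to C3 and one to its oxygen. C3 links this ketene unit to the imine carbon C6. A barrier is counted from the reactant at its lowest located minimum; a solvent model enters by single points alone, on the geometries optimised in the gas phase; the barriers told here are electronic energies, all at B3LYP-D3(BJ)/def2-SVP. This step's barrier is 55.6 kcal/mol in a conductor-like polarizable continuum model of acetonitrile and 57.6 kcal/mol in the SMD (solvation model based on density) continuum model of acetonitrile: a change of +2.0 kcal/mol. Taking the 245 counted steps of the class together, the shift of the barrier has +1.6 kcal/mol as its median and +1.3 kcal/mol to +1.9 kcal/mol as the span of eight in ten; this step, itself counted, lies above that span. Turning to a further step of this class, add 1.6 kcal/mol to the value in the conductor-like model of acetonitrile, and the result estimates that step's barrier in the SMD model of acetonitrile, plus or minus 0.3 kcal/mol, the farthest that the span runs from its median; the margin is as wide as the shift scatters in the class and says nothing of a model's accuracy. Carried out on this step, the rule gives 55.6 kcal/mol plus 1.6 kcal/mol, that is 57.2 kcal/mol, while the SMD model of acetonitrile gives 57.6 kcal/mol, and that leaves 0.4 kcal/mol, outside the margin; had nothing been added, 2.0 kcal/mol would lie between the two.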